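`N#C/[CH:4]=[CH:9]/[CH:2]=[CH2:3].C1CC1[CH:8]=[O:5]`

Notes to self on this one. The ring of atoms where the bonds change has six members: C4, C9, C2, C3, O5 and C8. Four of them come from one molecule and two from the other.

The four carbons are the chain of `N#C/[CH:4]=[CH:9]/[CH:2]=[CH2:3]`, a diene with a cyano group at one end. Reading along it: C3 is the methylene end, double-bonded to C2; C2 is singly bonded to C9; C9 is double-bonded to C4; C4 holds the cyano group and one hydrogen. The double bond between C9 and C4 is drawn trans. C9 and C2 carry one hydrogen each. So the two ends of the chain differ: a bare methylene at C3, a cyano-bearing carbon at C4.

The other two atoms are the carbonyl carbon and the oxygen of `C1CC1[CH:8]=[O:5]`, cyclopropanecarbaldehyde. C8 carries one hydrogen and the cyclopropyl group. O5 is bonded to C8 alone.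

Now what happens at these atoms. C4-C8 forms, joining the cyano-bearing end of the chain to the carbonyl carbon, and C3-O5 forms, joining the methylene end to the oxygen. C9-C2 rises to a double bond. C4-C9 drops to a single bond, C2-C3 drops to a single bond, and C8-O5 drops to a single bond. Two bonds form and none breaks.

The product is `N#C[C@@H:4]1[CH:9]=[CH:2][CH2:3][O:5][C@H:8]1C1CC1`, a dihydropyran: a six-membered ring with one oxygen in it. Walking round from O5: C3 is now a ring methylene, C2 and C9 share the one ring double bond, C4 keeps the cyano group, C8 keeps the cyclopropyl group, and C8 closes back to O5. So the two substituents end up on neighbouring ring carbons, and both of these carbons are drawn as stereocentres.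

As drawn, this reaction is a hetero-Diels-Alder reaction of a diene with a heterodienophile; a card of that class is counted over 36 such reactions that we have computed ourselves, each with a path that joins its two ends; all of them are computed here along the path that takes the exo approach, and pair butadiene or a 1-substituted open-chain diene with an aliphatic aldehyde. A barrier counts from the separated molecules; all energies are electronic, at ωB97M-V/def2-TZVP//B3LYP-D3(BJ)/def2-SVP in the gas phase. On the card the middle eight tenths of the barriers run from 21.1 kcal/mol to 30.8 kcal/mol, around a median of 27.4 kcal/mol. Tried on its own members, each left out in turn, the median of the others misses the calculated barrier by 2.8 kcal/mol on the mean; 50% of these estimates lie within two kcal/mol. For this reaction the estimate, the median of the other members, is 27.4 kcal/mol. The barrier from the calculation itself is 28.2 kcal/mol. Among the card's barriers this one lies inside the span that holds eight of ten. The estimate came out 0.8 kcal/mol too low, a miss smaller than the card's mean error of 2.8 kcal/mol. At the saddle point, for C4-C8 eight of ten of the card's reactions have 2.00 Å to 2.19 Å, the card estimates 2.08 Å, and the calculation gives 2.25 Å; for C3-O5 eight of ten of the card's reactions have 1.87 Å to 2.05 Å, the card estimates 1.99 Å, and the calculation gives 1.84 Å. The saddle point is central, judged by how far the bond changes have come.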